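`N[C:2](N[O:4][CH:8]=O)=[O:1]`

Two bonds have to be made and one broken: C2-O4 forms, C8-O1 forms, and C8-O4 breaks. In the reactant `N[C:2](N[O:4][CH:8]=O)=[O:1]` the formyl carbon C8 is attached to O4, the oxygen that is bonded to nitrogen, while O1 is the carbonyl oxygen on C2. In the product `N[C:2]1([O:1][CH:8]=O)N[O:4]1` the formyl group is attached to O1, and O4 is bonded to C2, so a three-membered ring of C2, the adjacent nitrogen and O4 closes. C2-O1 drops to a single bond. The whole change is written `N[C:2](N[O:4][CH:8]=O)=[O:1]>>N[C:2]1([O:1][CH:8]=O)N[O:4]1`.

At the saddle point the reacting atoms C2, O1, C8 and O4 form a ring of four atoms. The saddle point and the minima on both sides of it were optimised at B3LYP-D3(BJ)/def2-SVP in the gas phase; the two further levels considered are single points on those structures.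

What this case allows one to ask is limited and specific. How high is the barrier of this formyl shift with ring closure? By how much, and in which direction, does that number move when the level is exchanged while the structures are kept? And what does the same exchange do to the reaction energy?

A convention is needed before any energy is quoted: unless something else is named, an energy here is an electronic energy at B3LYP-D3(BJ)/def2-SVP in the gas phase, and a barrier is counted from the minimum at the reactant end of the path.

The shifts come before the absolute values. According to the calculation, in electronic energy in the gas phase, the change from B3LYP-D3(BJ)/def2-SVP to M06-2X/def2-TZVP//B3LYP-D3(BJ)/def2-SVP raises the barrier, counted from the minimum at the reactant end of the path, by 1.5 kcal/mol. For the other level, the calculation gives that in electronic energy in the gas phase, the change from B3LYP-D3(BJ)/def2-SVP to ωB97M-V/def2-TZVP//B3LYP-D3(BJ)/def2-SVP lowers the barrier, counted from the minimum at the reactant end of the path, by 1.2 kcal/mol.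

As for the barriers themselves, in the same sequence of levels, the calculation gives that keeping the structures of the saddle point and of the minima on both sides as B3LYP-D3(BJ)/def2-SVP gave them, the barrier in electronic energy above the minimum at the reactant end of the path in the gas phase is 57.9 kcal/mol at B3LYP-D3(BJ)/def2-SVP, 59.3 kcal/mol at M06-2X/def2-TZVP and 56.7 kcal/mol at ωB97M-V/def2-TZVP.

The reaction energies are treated separately. For the geometry's own level the calculation gives a reaction energy of 35.9 kcal/mol in electronic energy between the minima at the two ends of the path at B3LYP-D3(BJ)/def2-SVP in the gas phase. The next level yields a reaction energy of 32.2 kcal/mol in electronic energy between the minima at the two ends of the path at M06-2X/def2-TZVP//B3LYP-D3(BJ)/def2-SVP in the gas phase. The remaining level yields a reaction energy of 32.8 kcal/mol in electronic energy between the minima at the two ends of the path at ωB97M-V/def2-TZVP//B3LYP-D3(BJ)/def2-SVP in the gas phase.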